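`c1csc([C:1]#[N+:2][O-:9])c1.C[C:7]([N+](=O)[O-])=[CH2:5]`

What is the barrier of this step, from which starting point is it counted, and how does its value depend on level and medium?

The ring in which the bonds change has five atoms, C1, N2 and O9 from one molecule and C5 and C7 from the other: `c1csc([C:1]#[N+:2][O-:9])c1.C[C:7]([N+](=O)[O-])=[CH2:5]>>C[C@@:7]1([N+](=O)[O-])[O:9][N:2]=[C:1](c2cccs2)[CH2:5]1`. As drawn, from left to right, this step is a 1,3-dipolar cycloaddition of a nitrile oxide to an alkene. C1 carries the thiophene ring, C7 carries the methyl and nitro groups, and C5 is the methylene end of the alkene. Two bonds form, C1-C5 and O9-C7, and these close the ring. C5-C7 drops to a single bond, and C1-N2 drops from a triple to a double bond. Three questions lie open. How high is the saddle point above the starting materials? Does the answer depend on which starting point is chosen? How far does it move with the level of theory and the medium?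

Throughout, energies are given in electronic energy at ωB97M-V/def2-TZVP//B3LYP-D3(BJ)/def2-SVP in the gas phase and a barrier is counted from the separated molecules, unless something else is named. The calculation finds a barrier of 10.9 kcal/mol at ωB97M-V/def2-TZVP//B3LYP-D3(BJ)/def2-SVP in the gas phase, in electronic energy, above the separated molecules. The two molecules also form a complex at the reactant end of the path, and that minimum is a starting point of its own. Counted from it, the same saddle point has a barrier of 17.3 kcal/mol at ωB97M-V/def2-TZVP//B3LYP-D3(BJ)/def2-SVP in the gas phase, in electronic energy, above the complex of the two partners. How far apart do the two zeros lie at the level of the geometries? Counted from the complex of the two partners the barrier in electronic energy at B3LYP-D3(BJ)/def2-SVP in the gas phase is 8.3 kcal/mol higher than counted from the separated molecules. The depth of the complex is no sharp number here: in a double-zeta basis close partners borrow each other's basis functions, and that lowers both the complex and the transition state by a few kcal/mol against the separated molecules.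

Next comes the level of theory, with the structures left as they are. With the saddle point and the minima on both sides kept as optimised at B3LYP-D3(BJ)/def2-SVP, the barrier in electronic energy above the separated molecules in the gas phase comes to 6.4 kcal/mol at B3LYP-D3(BJ)/def2-SVP, 5.0 kcal/mol at B3LYP-D3(BJ)/6-31G(d), 10.4 kcal/mol at ωB97X-D/def2-SVP, 13.2 kcal/mol at ωB97X-D/def2-TZVP and 10.9 kcal/mol at ωB97M-V/def2-TZVP. With the functional kept and the basis set changed, from B3LYP-D3(BJ)/def2-SVP to B3LYP-D3(BJ)/6-31G(d)//B3LYP-D3(BJ)/def2-SVP the barrier, counted from the separated molecules, falls by 1.4 kcal/mol; both barriers are in electronic energy in the gas phase. A change of functional alone comes next: from B3LYP-D3(BJ)/def2-SVP to ωB97X-D/def2-SVP//B3LYP-D3(BJ)/def2-SVP the barrier, counted from the separated molecules, rises by 4.0 kcal/mol; both barriers are in electronic energy in the gas phase. With functional and basis set both changed, from B3LYP-D3(BJ)/def2-SVP to ωB97X-D/def2-TZVP//B3LYP-D3(BJ)/def2-SVP the barrier, counted from the separated molecules, rises by 6.8 kcal/mol; both barriers are in electronic energy in the gas phase.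

Then the medium, in two solvents. For the first solvent, going from the gas phase to a conductor-like polarizable continuum model of acetonitrile at B3LYP-D3(BJ)/def2-SVP, in electronic energy, moves the barrier, counted from the separated molecules, by 0.4 kcal/mol: the two values count as about the same. Next, going from the gas phase to the SMD (solvation model based on density) continuum model of acetonitrile at B3LYP-D3(BJ)/def2-SVP, in electronic energy, moves the barrier, counted from the separated molecules, by 0.0 kcal/mol: the two values count as about the same. For the other solvent, going from the gas phase to a conductor-like polarizable continuum model of toluene at B3LYP-D3(BJ)/def2-SVP, in electronic energy, moves the barrier, counted from the separated molecules, by 0.3 kcal/mol: the two values count as about the same. Finally, going from the gas phase to the SMD (solvation model based on density) continuum model of toluene at B3LYP-D3(BJ)/def2-SVP, in electronic energy, moves the barrier, counted from the separated molecules, by 0.9 kcal/mol: the two values count as about the same.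

Where does the step lead? The path ends with a -36.5 kcal/mol reaction energy at B3LYP-D3(BJ)/def2-SVP in the gas phase, in electronic energy, between the minima at the two ends of the path. The step shows a -46.3 kcal/mol reaction energy at ωB97M-V/def2-TZVP//B3LYP-D3(BJ)/def2-SVP in the gas phase, in electronic energy, between the minima at the two ends of the path.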